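Seeing the structures, the forecaster thought that one molecule would offer two reactive ends to the other. The reaction as drawn is `O=C1CC[N+:3](=[CH2:7])[N-:8]1.OC[C:9]#[CH:4]>>O=C1CC[N:3]2[CH2:7][CH:4]=[C:9](CO)[N:8]12`. As drawn, from left to right, this step is a 1,3-dipolar cycloaddition of an azomethine imine to an alkyne. Partner A is `[CH2:7]=[N+:3]1CCC(=O)[N-:8]1`, which bears N3, C7 and N8, and partner B is `[CH:4]#[C:9]CO`, which bears C4 and C9.

What do the drawings show? Partner A is a five-membered ring that holds a carbonyl group and two nitrogen atoms side by side. In it N3 carries a positive formal charge and a double bond to the methylene carbon C7, and N8 carries a negative formal charge. Partner B is a terminal alkyne: C4 is its end carbon, and C9 bears the hydroxymethyl group. Two bonds form, C7-C4 and N8-C9. The product carries a second five-membered ring fused to the first, with the hydroxymethyl group on its carbon-carbon double bond.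

Which end should meet which, and how closely? The forecaster reasoned that C7 would be the electrophilic end of the dipole and N8 the nucleophilic end. It reasoned that the terminal carbon C4 would be the more nucleophilic alkyne carbon. The forecaster expected the attack of C4 on C7 to lead. The forecaster argued that the lone pair of N8 would spread into the carbonyl and that N8 would therefore be a weaker nucleophile. From this it expected C7-C4 to be considerably shorter than N8-C9 at the transition state.

Where on the path should the saddle point lie? The forecaster reasoned that the step should be strongly exothermic because two pi bonds would become two sigma bonds. It reasoned that the dipole would also lose its charge separation. The forecaster concluded that the transition state should be early, with long forming bonds.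

And the barrier? The forecaster thought that the carbonyl would stabilise the dipole, and it reasoned that this should show in the height of the barrier.

What does the saddle point look like? The calculation locates a transition state with a single imaginary frequency of 383i cm-1. The optimised structure has a C7-C4 distance of 2.16 Å at the transition state, and the forecast of 2.18 Å for C7-C4 came out 0.02 Å too long, which counts as a hit. For the nitrogen-carbon bond the same structure has an N8-C9 distance of 2.39 Å. The forecast of 2.48 Å for N8-C9 came out 0.09 Å too long, which counts as a hit. The path ends with a C7-C4 distance of 1.52 Å at the product end of the path and an N8-C9 distance of 1.40 Å.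

How far have the bonds come at the saddle point? By bond order is meant the Wiberg bond order in the IAO basis, by charge the IAO charge, at B3LYP-D3(BJ)/def2-SVP. The two new bonds appear there as C7-C4 with a bond order of 0.35 at the transition state and N8-C9 with a bond order of 0.20. Beside them the calculation has C7-N3 with a bond order of 1.41 and C4-C9 with a bond order of 2.52. C7-C4 has covered 34% of the way to its product bond order, and N8-C9 has covered 19% of the way to its product bond order. The two forming bonds have made 27% of their change in bond order on average. As to where the saddle point lies, the blind forecast that the transition state would be early holds: the transition state is early.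

Which frontier orbitals face each other across the two partners? Partner A has the HOMO of partner A at -6.2 eV at B3LYP-D3(BJ)/def2-SVP and the LUMO of partner A at -1.7 eV at B3LYP-D3(BJ)/def2-SVP. Partner B has the HOMO of partner B at -7.5 eV at B3LYP-D3(BJ)/def2-SVP and the LUMO of partner B at 0.4 eV at B3LYP-D3(BJ)/def2-SVP. The gap from the HOMO of partner B to the LUMO of partner A at B3LYP-D3(BJ)/def2-SVP, 5.8 eV, is smaller than the gap from the HOMO of partner A to the LUMO of partner B at B3LYP-D3(BJ)/def2-SVP, 6.6 eV.

What does the step cost, and what does it return? Energies are given in electronic energy at ωB97M-V/def2-TZVP//B3LYP-D3(BJ)/def2-SVP in the gas phase and a barrier is counted from the complex of the two partners, unless something else is named. Reaching the saddle point takes 11.9 kcal/mol of electronic energy to distort partner A into its transition-state shape at B3LYP-D3(BJ)/def2-SVP in the gas phase. The alkyne partner needs 10.4 kcal/mol of electronic energy to distort partner B into its transition-state shape at B3LYP-D3(BJ)/def2-SVP in the gas phase. Against these stands an electronic interaction energy of -24.7 kcal/mol between the two distorted partners at the transition state at B3LYP-D3(BJ)/def2-SVP in the gas phase. Over the whole step the calculation has a reaction energy of -54.2 kcal/mol at ωB97M-V/def2-TZVP//B3LYP-D3(BJ)/def2-SVP in the gas phase, in electronic energy, between the minima at the two ends of the path. The climb itself comes out as a barrier of 14.4 kcal/mol at ωB97M-V/def2-TZVP//B3LYP-D3(BJ)/def2-SVP in the gas phase, in electronic energy, above the complex of the two partners. The blind forecast of 18.0 kcal/mol for the barrier in electronic energy above the complex of the two partners at ωB97M-V/def2-TZVP//B3LYP-D3(BJ)/def2-SVP in the gas phase came out 3.6 kcal/mol too high.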